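The forecaster could see the two drawn structures, the list of bonds that change, and the method that was going to be applied. It could see no energy, no distance and no geometry of the saddle point.

The reactant is `C[C:8](/[CH:9]=[N:4]\[CH2:1]C)=[C:7]=N` and the product is `[H]/N=[C:7]1\[C:8](C)=[CH:9][NH:4][CH:1]1C`. Read side by side, the drawings show three changes. C1-H1 breaks, N4-H1 forms, and C1-C7 forms, so a five-membered ring closes through C1, C7, C8, C9 and N4. In the reactant C1 is bonded to N4, and H1 sits on C1; in the product the former H1 sits on N4. The drawn double bond between C9 and N4 drops to a single bond, C8-C9 rises to a double bond, and C8-C7 drops to a single bond. C7 keeps its outer nitrogen, which in the product is an imine outside the ring.

The forecaster reasoned that a hydrogen shifting between two directly bonded atoms would need a tight three-centre arrangement. It thought that the hydrogen would be poorly bonded to both partners there, and that such an arrangement should be costly. It expected the closing of C1 onto C7 to give back some of that cost, by spreading the charge that would build up on C1 into the neighbouring unsaturated group. The forecaster judged that the three-centre penalty would nevertheless be the main term, so that the barrier should come out above that of an ordinary hydrogen shift through a six-membered ring. For the geometry, it expected a roughly even hydrogen transfer, with both bonds to H1 stretched to like lengths. The forecaster concluded that the transition state would be central.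

Now the saddle point itself. For the distances the calculation gives 1.22 Å for C1-H1 and 1.42 Å for N4-H1 and 1.96 Å for C1-C7 at the transition state. A word on definitions: the charges are IAO charges and the bond orders are of Wiberg's kind, in the IAO basis, at B3LYP-D3(BJ)/def2-SVP on the data set's geometries. At the carbon that gives up the hydrogen the calculation finds a C1-H1 bond order of 0.53 at the transition state, and toward nitrogen it finds an N4-H1 bond order of 0.26. The ring-closing contact shows a C1-C7 bond order of 0.46. On the two new bonds: the bond order of N4-H1 at the transition state, 0.26, is smaller than that of C1-C7, 0.46. On the two bonds at C1: C1-C7 and C1-H1 are about equally far along at the transition state. As a single figure for the three: on average the three forming and breaking bonds stand at 40% of their change in bond order at the transition state. The hydrogen carries a charge of 0.29 e on H1, and its two neighbours show a charge of -0.36 e on N4 and a charge of -0.17 e on C1.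

The next question is how high this point stands. On the convention: unless something else is named, an energy here is an electronic energy at B3LYP-D3/TZVP in the gas phase, and a barrier is counted from the reactant as the data set optimised it on its own. The RGD1 data set reports no path followed from this saddle point at a DFT level; it assigned the saddle point to this reaction with a trained classifier; the energies, at B3LYP-D3/TZVP, are the set's own, and the bond orders and charges are ours, at B3LYP-D3(BJ)/def2-SVP on the set's geometries. The data set lists this step in the opposite direction: the side told here as the reactant is the one that it lists as the product, and the barrier told here is counted from the data set's own energies of the saddle point and of that side. The calculation gives a barrier of 75.8 kcal/mol in electronic energy at B3LYP-D3/TZVP in the gas phase (above the reactant as the data set optimised it on its own). For the two sides it gives a -28.1 kcal/mol reaction energy in electronic energy at B3LYP-D3/TZVP in the gas phase (between the molecules of the two sides, each as the data set optimised it on its own). For the way back it gives a reverse barrier in electronic energy at B3LYP-D3/TZVP in the gas phase (above the product as the data set optimised it on its own) that comes to 103.9 kcal/mol.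

That leaves the verdicts, item by item. On the barrier: the blind forecast of 46.0 kcal/mol for the barrier in electronic energy at B3LYP-D3/TZVP in the gas phase (above the reactant as the data set optimised it on its own) came out 29.8 kcal/mol too low. On the bond from carbon to the moving hydrogen: the blind forecast of 1.38 Å for C1-H1 at the transition state came out 0.16 Å too long. On the bond from nitrogen to it: the forecast of 1.30 Å for N4-H1 came out 0.12 Å too short, which counts as a hit. On the look of the transition state: the blind forecast that the transition state would be central holds: the saddle point is central.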